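A careful reader starts with what the drawing can prove. The step as drawn is `O=[C:2]=[C:7](Cl)Cl.CCC(=O)C(C)(C)[C:6]#[CH:9]>>CCC(=O)C(C)(C)[C:6]1=[CH:9][C:7](Cl)(Cl)[C:2]1=O`. In the ketene `O=[C:2]=[C:7](Cl)Cl`, C7 carries two chlorine atoms and a double bond to C2, and C2 carries the oxygen. In the alkyne `[CH:9]#[C:6]C(C)(C)C(=O)CC`, C9 is the end carbon with its hydrogen, while C6 is bonded to a carbon with two methyl groups, and that carbon is bonded to a ketone carbonyl with an ethyl group. As drawn, from left to right, this step is a [2+2] cycloaddition of a ketene with an alkyne to a cyclobutenone. Two bonds form, C7-C9 and C2-C6, while C7-C2 drops to a single bond and C6-C9 drops from a triple to a double bond.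

That much is certain. What remains has to be asked. How high is the saddle point of this step? From which starting point is that height taken? And what happens to the number when the geometries stay and the method behind the energy changes?

Any answer needs its terms: the level is ωB97M-V/def2-TZVP//B3LYP-D3(BJ)/def2-SVP in the gas phase, the energies are given in electronic energy and a barrier is counted from the separated molecules, unless something else is named. The calculation gives a 17.3 kcal/mol barrier in electronic energy above the separated molecules at ωB97M-V/def2-TZVP//B3LYP-D3(BJ)/def2-SVP in the gas phase.

What if the count begins elsewhere? The two partners also form a complex, a minimum at the reactant end of the path, and that minimum is a starting point of its own. From it the climb comes out as a 22.5 kcal/mol barrier in electronic energy above the complex of the two partners at ωB97M-V/def2-TZVP//B3LYP-D3(BJ)/def2-SVP in the gas phase. How far apart do the two zeros lie at the level of the geometries? Counted from the complex of the two partners the barrier in electronic energy at B3LYP-D3(BJ)/def2-SVP in the gas phase is 8.0 kcal/mol higher than counted from the separated molecules. Keep basis-set superposition in mind: with a double-zeta basis, partners that sit close use each other's basis functions, so the complex and the saddle point both come out a few kcal/mol too low relative to the separated molecules.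

A sceptic now holds the structures fixed and asks what the energy method alone does to the number. The barrier in electronic energy above the separated molecules in the gas phase, always with the saddle point and the minima on both sides as optimised at B3LYP-D3(BJ)/def2-SVP, comes to 9.6 kcal/mol at B3LYP-D3(BJ)/def2-SVP, 17.8 kcal/mol at B3LYP/6-31G(d), 10.4 kcal/mol at PBE0-D3(BJ)/def2-TZVP and 17.3 kcal/mol at ωB97M-V/def2-TZVP. How large is each shift against the level of the geometries themselves? Set against B3LYP-D3(BJ)/def2-SVP, B3LYP/6-31G(d)//B3LYP-D3(BJ)/def2-SVP raises the barrier, counted from the separated molecules, by 8.2 kcal/mol; both barriers are in electronic energy in the gas phase. One comparison remains. Set against B3LYP-D3(BJ)/def2-SVP, PBE0-D3(BJ)/def2-TZVP//B3LYP-D3(BJ)/def2-SVP moves the barrier, counted from the separated molecules, by 0.8 kcal/mol: the two values count as about the same; both barriers are in electronic energy in the gas phase.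

The last question is where the step leads. The drawn product is `CCC(=O)C(C)(C)C1=CC(Cl)(Cl)C1=O`, with its four-membered ring. The calculation finds a reaction energy that comes to -50.8 kcal/mol in electronic energy between the minima at the two ends of the path at B3LYP-D3(BJ)/def2-SVP in the gas phase. The path shows a reaction energy that comes to -50.9 kcal/mol in electronic energy between the minima at the two ends of the path at ωB97M-V/def2-TZVP//B3LYP-D3(BJ)/def2-SVP in the gas phase.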